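How do these two molecules end up as a ring, and what does the path between them look like?

Let us begin at the reactant end and simply read the structures, with every bond as it is drawn. The reaction is `CC[C:6]#[N+:1][CH2-:4].CO[C:7](C)=[CH2:3]>>CC[C:6]1=[N:1][CH2:4][C@@:7](C)(OC)[CH2:3]1`. As drawn, from left to right, this step is a 1,3-dipolar cycloaddition of a nitrile ylide to an alkene.

Take the left partner, `CC[C:6]#[N+:1][CH2-:4]`, atom by atom. C6 carries an ethyl group and a triple bond to N1. N1 bears a formal positive charge and a single bond to C4. C4 is a methylene end with a formal negative charge. The reacting part of this partner is a row of three atoms: C6, N1 and C4.

Now the second partner, `CO[C:7](C)=[CH2:3]`. C7 bears a methyl group and a methoxy group and is double-bonded to C3, a methylene end.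

On the right stands `CC[C:6]1=[N:1][CH2:4][C@@:7](C)(OC)[CH2:3]1`. The molecule on the right holds a five-membered ring. Trace it by hand: from C6 go to N1, on to C4, on to C7, on to C3, and back to C6. C6 keeps the ethyl group and now has a double bond to N1.

Comparing the two sides, two bonds form, C6-C3 and C4-C7, and C3-C7 drops to a single bond. Those are the bonds to keep your eye on.

Two conventions come next. Unless something else is named, barriers are counted from the complex of the two partners and given in electronic energy, in the gas phase, at B3LYP-D3(BJ)/def2-SVP. The bond orders are of Wiberg's kind, in the IAO basis and the charges are IAO charges. Along the path the bonds change in one stage.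

Now follow the path from the reactant end, and look at the pairs C6 and C3, and C4 and C7. 2% into the stretch of the path in which the bonds change, the electronic energy at B3LYP-D3(BJ)/def2-SVP in the gas phase stands at 11.2 kcal/mol above the complex of the two partners; C6-C3 is 2.70 Å long (bond order 0.06), C4-C7 is 2.89 Å long (0.05).

Where does the transition state lie? The transition state comes at 37% of the stretch of the path in which the bonds change.

How high is the barrier there? The climb comes out as a barrier of 17.3 kcal/mol above the complex of the two partners, in electronic energy at B3LYP-D3(BJ)/def2-SVP in the gas phase. Beside it stands a barrier of 18.6 kcal/mol above the complex of the two partners, in electronic energy at ωB97M-V/def2-TZVP//B3LYP-D3(BJ)/def2-SVP in the gas phase.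

How far have the two forming bonds changed at that place? The two forming bonds have made 26% of their change in bond order at the transition state, on average: by that measure (under 40% early, over 60% late) it is early; where it lies on the way, in per cent of the stretch, is another measure.

Read C6-C3 and C4-C7 there: 37% into the stretch of the path in which the bonds change, the electronic energy at B3LYP-D3(BJ)/def2-SVP in the gas phase stands at 17.3 kcal/mol above the complex of the two partners; C6-C3 is 2.39 Å long (bond order 0.26), C4-C7 is 2.45 Å long (0.25).

At 37% of that stretch the path is not yet at its end: the energy there lies 76.2 kcal/mol above the minimum at the product end of the path. The calculation gives a -58.9 kcal/mol reaction energy between the minima at the two ends of the path, in electronic energy at B3LYP-D3(BJ)/def2-SVP in the gas phase. With the geometries unchanged, a better level, ωB97M-V/def2-TZVP, gives this step a reaction energy of -68.1 kcal/mol.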